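Which bonds have to form and break in `C/[C:9](N)=[NH+:4]\[C-:1](C)N.[CH4:8]>>C[C:9](N)([NH:4][CH:1](C)N)[CH3:8]`, and what barrier does the calculation give this step? C1-H8 and C9-C8 have to form, C8-H8 has to break, and C9-N4 drops to a single bond. A class here gathers steps in which the same bonds change; in this step a carbon-carbon bond forms, a carbon-hydrogen bond forms, a carbon-hydrogen bond breaks and a carbon-nitrogen double bond becomes a single bond; its fellow members are steps that start from two molecules, from a public data set, recomputed here. Membership goes by the changing bonds and by which of them share an atom, not by what else the molecules bear; the largest member has 9 non-hydrogen atoms. The first molecule, `C/[C:9](N)=[NH+:4]\[C-:1](C)N`, is an open chain that carries two formal charges of opposite sign and no net charge. Its positive charge stands on N4, which bears one hydrogen and links C9 to C1. C9 is joined to N4 by a double bond and bears a methyl group and an amino group. C1 carries the formal negative charge and bears a methyl group and an amino group of its own. The second molecule, `[CH4:8]`, is methane: C8 with four hydrogens, one of them H8. In the product, `C[CH:1](N)[NH:4][C:9](C)([CH3:8])N`, no formal charge remains. C1 now bears the former H8 beside its methyl and amino groups, C9 bears the new methyl group C8 beside its first methyl group, its amino group and N4, and N4 is a neutral amine nitrogen bonded to C1, C9 and one hydrogen. Barriers from the separated molecules, in electronic energy, in the gas phase, on geometries optimised at B3LYP-D3(BJ)/def2-SVP. Between B3LYP-D3(BJ)/def2-SVP and ωB97M-V/def2-TZVP this step's barrier moves by +0.6 kcal/mol: from 28.3 kcal/mol to 28.9 kcal/mol. Over 54 steps of the class, computed alike, that change has a median of +3.3 kcal/mol; its middle eight tenths run from +0.2 kcal/mol to +5.4 kcal/mol: this step lies inside that span. For a next step computed alike expect the barrier at ωB97M-V/def2-TZVP within 3.1 kcal/mol of its barrier at B3LYP-D3(BJ)/def2-SVP plus the class's median: eight of ten or more of the counted steps lay inside. Taken as it is, this step's barrier at B3LYP-D3(BJ)/def2-SVP misses the one at ωB97M-V/def2-TZVP by 0.6 kcal/mol; the class's median added gives a sum of 31.6 kcal/mol, 2.7 kcal/mol away: within the allowance; for this one step adding the median widens the miss. This step belongs to the 54 steps counted.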